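Two bonds have to be made in `[N-:3]=[N+:2]=[O:7].CNC(=O)[CH:6]=[CH2:1]>>CNC(=O)[C@@H:6]1[O:7][N:2]=[N:3][CH2:1]1`: O7-C6 and N3-C1. The step drawn here, read from left to right, is a 1,3-dipolar cycloaddition of nitrous oxide to an alkene. Nitrous oxide is a chain of three atoms, with the positive formal charge on the middle atom N2, the negative formal charge on the terminal atom N3, and O7 doubly bonded to N2 at the other end. The alkene partner is a secondary amide: C6 carries one hydrogen and the methylamide group, and C1 is an unsubstituted methylene end. O7 attaches to the substituted carbon C6, and N3 attaches to the methylene end C1. No bond is drawn as breaking: O7-N2 and C6-C1 each drop to a single bond. New in the product is a five-membered ring that carries no formal charges, with C6 as a stereocentre and C1 as a ring methylene. The two barriers are taken from the separated molecules; one level serves throughout, B3LYP-D3(BJ)/def2-SVP in the gas phase, for geometries and harmonic frequencies too; in this class two molecules meet at the saddle point. Vibrations keep half a quantum each even at absolute zero: the zero-point energy; its change on the way to the saddle point goes into the barrier. A barrier of 23.4 kcal/mol with zero-point energy stands beside this step's electronic barrier of 22.3 kcal/mol: the correction is +1.1 kcal/mol. 284 steps of the class are counted: their median correction is +1.0 kcal/mol, and four of five run from +0.7 kcal/mol to +1.2 kcal/mol; this step's correction lies inside that range. With only the electronic barrier of a further step in hand: add 1.0 kcal/mol, keep 0.3 kcal/mol as margin; at least four of five counted steps lay inside. Here: 22.3 kcal/mol plus 1.0 kcal/mol makes 23.3 kcal/mol, against 23.4 kcal/mol computed: 0.1 kcal/mol apart, inside the margin.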